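The drawing to read is `C[N:4]=[C:6]=[N:8]c1cccc(Cl)c1.C[C:9](=[O:1])[OH:2]>>C/[N:4]=[C:6](/[NH:8]c1cccc(Cl)c1)[O:1][C:9](C)=[O:2]`. On the left, C6 stands between two nitrogens with a double bond to each. N4 carries a methyl group, and N8 carries a phenyl ring with a chlorine at the meta position. In the acid, C9 carries a methyl group, a double bond to O1 and a single bond to O2, and O2 holds the hydrogen H2. On the right, the former H2 stands on N8 and O1 is bonded to C6. So two bonds form, N8-H2 and C6-O1, and O2-H2 breaks. N8-C6 drops to a single bond, O1-C9 drops to a single bond, and C9-O2 rises to a double bond. The step drawn here, read from left to right, is an addition of a carboxylic acid to a carbodiimide over a ring of six, giving the O-acylisourea.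

The saddle point and the minima on both sides were optimised at B3LYP-D3(BJ)/def2-SVP, in the gas phase, and each other level here is a single point on those structures. As a synthetic chemist I meet a barrier in a paper as one number, so the questions are plain ones. How high is the barrier for this step? How far does that number differ from level to level? What does the barrier look like from the complex of the two partners, and what is the energy of the whole step?

What follows is electronic energy at B3LYP-D3(BJ)/def2-SVP in the gas phase wherever nothing else is named, with each barrier counted from the separated molecules. The shifts from the geometry's own level come first, and one of them involves another basis set and the name of the method as well: in electronic energy in the gas phase, the change from B3LYP-D3(BJ)/def2-SVP to B3LYP/6-31G(d)//B3LYP-D3(BJ)/def2-SVP raises the barrier, counted from the separated molecules, by 6.5 kcal/mol. The second shift is a change of basis set alone: in electronic energy in the gas phase, the change from B3LYP-D3(BJ)/def2-SVP to B3LYP-D3(BJ)/def2-TZVP//B3LYP-D3(BJ)/def2-SVP raises the barrier, counted from the separated molecules, by 5.6 kcal/mol. The barriers themselves come next, in the same order of levels: keeping the structures of the saddle point and of the minima on both sides as B3LYP-D3(BJ)/def2-SVP gave them, the barrier in electronic energy above the separated molecules in the gas phase is 1.3 kcal/mol at B3LYP-D3(BJ)/def2-SVP, 7.8 kcal/mol at B3LYP/6-31G(d) and 6.9 kcal/mol at B3LYP-D3(BJ)/def2-TZVP.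

The two molecules also have a complex on the way in, and that gives a second starting point. Seen from this complex, the step has a barrier of 15.3 kcal/mol in electronic energy above the complex of the two partners at B3LYP-D3(BJ)/def2-SVP in the gas phase. Counted from the complex of the two partners the barrier in electronic energy at B3LYP-D3(BJ)/def2-SVP in the gas phase is 14.0 kcal/mol higher than counted from the separated molecules. The depth of the complex is no sharp number here: in a double-zeta basis close partners borrow each other's basis functions, and that lowers both the complex and the transition state by a few kcal/mol against the separated molecules.

Now the whole step, from the two starting molecules to the product. The level of the geometry gives a reaction energy of -19.8 kcal/mol in electronic energy between the separate, relaxed molecules of the two sides at B3LYP-D3(BJ)/def2-SVP in the gas phase. Next comes a reaction energy of -14.5 kcal/mol in electronic energy between the separate, relaxed molecules of the two sides at B3LYP/6-31G(d)//B3LYP-D3(BJ)/def2-SVP in the gas phase. The third entry is a reaction energy of -12.4 kcal/mol in electronic energy between the separate, relaxed molecules of the two sides at B3LYP-D3(BJ)/def2-TZVP//B3LYP-D3(BJ)/def2-SVP in the gas phase.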